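Take the reaction as drawn: `O=[N+]([O-])c1ccc([C:6](/[CH:2]=[CH:5]\[CH3:4])=[O:8])cc1>>O=[N+]([O-])c1ccc(/[C:6](=[CH:2]/[CH:5]=[CH2:4])[OH:8])cc1`. What sits at the reacting atoms? C6 is a carbonyl carbon: it carries O8, C2 and a benzene ring with a nitro group at the para position. C2 bears one hydrogen and is doubly bonded to C5. C5 also bears one hydrogen, and it carries the methyl carbon C4, whose three hydrogens include H4. As drawn, from left to right, this step is a [1,5] sigmatropic shift of hydrogen from a methyl group, cis to the carbonyl group, to the oxygen of an enone or enal, giving a dienol. Which bonds must change? H4-C4 breaks, and the new bond H4-O8 forms. And what happens along the chain from C4 to O8? C4-C5 rises to a double bond, C5-C2 drops to a single bond, C2-C6 rises to a double bond, and C6-O8 drops to a single bond. What is new in the product? You now have a methylene end at C4, and O8 bears the former H4 as a hydroxyl group on C6. Electronic energies in the gas phase, barriers from the reactant at its lowest located minimum; both levels on geometries from B3LYP-D3(BJ)/def2-SVP. This step's barrier reads 29.0 kcal/mol at M06-2X/def2-TZVP and 30.0 kcal/mol at ωB97M-V/def2-TZVP, a move by +1.0 kcal/mol. For that change the class's median is +0.5 kcal/mol over 225 steps computed alike; eight of ten lie between +0.2 kcal/mol and +0.8 kcal/mol; this step lies over the upper end of that span. For a next step computed alike expect the barrier at ωB97M-V/def2-TZVP within 0.3 kcal/mol of its barrier at M06-2X/def2-TZVP plus the class's median: it held in eight of ten or more of these steps. The bare distance between this step's two barriers is 1.0 kcal/mol; the sum with the median is 29.5 kcal/mol, 0.5 kcal/mol the distance left: outside the allowance. This step is itself among the 225 steps counted.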